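What has to be known first is what sits on the reacting atoms in `C1Cc2ccccc2CN1c1ncc(cc1)C(=O)N(C[CH:5]=[CH2:3])c1nccc([c:4]1)C>>[c:4]12[C@@H:5](CN(C(=O)c3ccc(N4CCc5ccccc5C4)nc3)c1nccc2C)[CH2:3]`. C4 is a pyridine ring carbon with an open valence, set between the carbon bearing the methyl group and the carbon bearing the amide nitrogen. That nitrogen also carries the acyl group and the allyl group, in which C5 is the internal alkene carbon and C3 the terminal one. What must change? C5-C4 forms, and C3-C5 becomes single, leaving a radical on C3. As drawn, the step is an attack of an aryl radical on an allyl group that closes a five-membered ring.

What could one anticipate from this alone? The forecaster reasoned that an unpaired electron in an orbital of high s character would make C4 very reactive. It reasoned that a new carbon-carbon sigma bond in place of a pi bond would make the addition strongly exothermic. The transition state should then be early and show a long forming bond. The forecaster judged that the tether would cost some conjugation between the nitrogen and the pyridine. Freezing the allyl rotations should add an entropic cost in free energy.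

How long is the forming bond at the saddle point? The calculation finds a C5-C4 distance of 2.29 Å at the saddle, beside a C3-C5 distance of 1.35 Å at the transition state. The forecast of 2.31 Å for C5-C4 was 0.02 Å too long. The reference for C3-C5 comes from the two flanking structures: a C3-C5 distance of 1.33 Å at the path's start and a C3-C5 distance of 1.48 Å at the product end. The new ring bond shows C5-C4 measuring 1.52 Å at the product end of the path.

How high is the climb? For that question, gas-phase free energy (low modes treated after Grimme, at 298 K and 1 atm) is meant, measured from the minimum at the start of the path. A neural network potential named OrbMol v2 yielded energies and structures. The step faces a 2.6 kcal/mol barrier. The blind guess of 7.0 kcal/mol for the barrier came out 4.4 kcal/mol too high. And where does the step finish? The closure comes with a reaction energy that comes to -33.8 kcal/mol between the two end minima. The barrier comes from one starting conformer. The potential aims to copy ωB97M-V in def2-TZVPD.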